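Which bonds change in this step, and what do the calculations say of its barrier?

Start with the groups on the atoms that react, in the reaction as drawn: `C/[N+:4]([CH2-:7])=[CH:9]\C#N.C[C:1](C#N)=[CH2:5]>>C[N:4]1[CH2:7][CH2:5][C@@:1](C)(C#N)[C@H:9]1C#N`. As drawn, from left to right, this step is a 1,3-dipolar cycloaddition of an azomethine ylide to an alkene.

The ylide is `C/[N+:4]([CH2-:7])=[CH:9]\C#N`, and its reacting backbone runs from C7 through N4 to C9. N4 sits in the middle, carrying a methyl group and the formal positive charge. C7 is a methylene end with the formal negative charge, and it bears two hydrogens and nothing else. C9, at the other end, is doubly bonded to N4 as drawn, and it bears one hydrogen and a cyano group.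

The alkene is `C[C:1](C#N)=[CH2:5]`, with its double bond between C1 and C5. C5 is a plain methylene end with two hydrogens. C1 bears a methyl group and a cyano group, and it has no hydrogen. Each partner therefore brings one methylene end and one carbon with a cyano group on it.

Two bonds form. C9-C1 joins the two carbons that bear cyano groups, and C7-C5 joins the two methylene ends. C1-C5 and N4-C9 each drop to a single bond.

The product, `C[N:4]1[CH2:7][CH2:5][C@@:1](C)(C#N)[C@H:9]1C#N`, holds a new five-membered ring made of N4, C7, C5, C1 and C9, and it carries no formal charges. N4 is now a neutral ring nitrogen with its methyl group. C1 bears four carbon neighbours, two of them its methyl and cyano groups. The two cyano groups stand on neighbouring ring atoms, and C1 and C9 are both drawn as stereocentres.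

Gas phase, electronic energies, barriers from the complex of the two partners; the geometries come from B3LYP-D3(BJ)/def2-SVP. A complex of the two molecules lies 9.7 kcal/mol below them at B3LYP-D3(BJ)/def2-SVP, and the saddle point 3.9 kcal/mol below them: counted from the separated molecules the barrier would be negative, so the barriers here count from the complex. Keep basis-set superposition in mind: with a double-zeta basis, partners that sit close use each other's basis functions, so the complex and the saddle point both come out a few kcal/mol too low relative to the separated molecules. From B3LYP-D3(BJ)/def2-SVP to B3LYP-D3(BJ)/def2-TZVP this step's barrier goes from 5.8 kcal/mol to 6.6 kcal/mol: by +0.8 kcal/mol. In its class, 308 steps computed alike, the same change comes to +1.4 kcal/mol in the median and to between +0.8 kcal/mol and +1.9 kcal/mol in eight of ten: this step lies at the lower edge of that span. A next step of this class computed alike: its barrier at B3LYP-D3(BJ)/def2-SVP plus the class's median, give or take 0.6 kcal/mol, is what to expect at B3LYP-D3(BJ)/def2-TZVP: it held in eight of ten or more of these steps. For this step too the sum came within the allowance: 7.2 kcal/mol, 0.6 kcal/mol from its barrier at B3LYP-D3(BJ)/def2-TZVP; taken as it is, the barrier at B3LYP-D3(BJ)/def2-SVP misses that at B3LYP-D3(BJ)/def2-TZVP by 0.8 kcal/mol; this step is one of the 308 steps counted.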